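`COc1cccc([C:6]#[C:4][CH2:9][O:2][S:7]C)c1`

As drawn, the reactant carries an aryl ring with a methoxy group on C6, one end of the C6-C4 triple bond. C4 is joined to the methylene carbon C9, C9 to O2, and O2 to S7, which bears a methyl group. The reaction is `COc1cccc([C:6]#[C:4][CH2:9][O:2][S:7]C)c1>>COc1cccc([C:6](=[C:4]=[CH2:9])[S@@:7](C)=[O:2])c1`. The step drawn here, read from left to right, is a [2,3]-sigmatropic rearrangement of a propargylic sulfenate to an allenyl sulfoxide. On the right, S7 sits on C6, with O2 and the methyl group still attached to it. C6-S7 forms, C9-O2 breaks, C6-C4 drops to a double bond, and C4-C9 and O2-S7 rise to double bonds. The reacting atoms S7, O2, C9, C4 and C6 form a ring of five atoms at the transition state.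

The forecaster reasoned that sulfur would readily expand its bonding and that the departing carbon-oxygen bond would be weak against the sulfur-oxygen double bond being formed. The forecaster thought that bending the linear alkyne toward the allene would carry a small penalty. The aryl group on C6 was expected to stabilise the developing bonding at that carbon. The forecaster concluded that the step would be facile. The forecaster reasoned that the sulfoxide would be considerably more stable than the isomeric sulfenate and that giving up the alkyne for an aryl-conjugated allene would cost only a little. The forecaster expected a clearly negative reaction energy.

The height of the climb is the first question. What follows is electronic energy at ωB97M-V/def2-TZVP on geometries from B3LYP-D3(BJ)/def2-SVP in the gas phase wherever nothing else is named, with each barrier counted from the minimum at the reactant end of the path. For this saddle point the calculation gives a barrier of 21.9 kcal/mol in electronic energy above the minimum at the reactant end of the path at ωB97M-V/def2-TZVP//B3LYP-D3(BJ)/def2-SVP in the gas phase. The blind forecast of 16.0 kcal/mol for the barrier in electronic energy above the minimum at the reactant end of the path at ωB97M-V/def2-TZVP//B3LYP-D3(BJ)/def2-SVP in the gas phase lies 5.9 kcal/mol under the calculated value.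

The same saddle point can be quoted in other kinds of energy, taken here in turn. Zero-point energy comes in first, with a barrier of 20.3 kcal/mol in electronic energy with zero-point energy above the minimum at the reactant end of the path at ωB97M-V/def2-TZVP//B3LYP-D3(BJ)/def2-SVP in the gas phase. Going from electronic energy to electronic energy with zero-point energy at B3LYP-D3(BJ)/def2-SVP in the gas phase lowers the barrier, counted from the minimum at the reactant end of the path, by 1.6 kcal/mol.

The enthalpy of activation is the difference in enthalpy between the saddle point and the starting minimum, with vibrational and thermal terms included. The calculation then has a barrier of 19.9 kcal/mol in enthalpy above the minimum at the reactant end of the path at ωB97M-V/def2-TZVP//B3LYP-D3(BJ)/def2-SVP in the gas phase. Going from electronic energy to enthalpy at B3LYP-D3(BJ)/def2-SVP in the gas phase lowers the barrier, counted from the minimum at the reactant end of the path, by 2.0 kcal/mol.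

Free energy comes next, with a barrier of 21.9 kcal/mol in free energy (harmonic, 1 atm) above the minimum at the reactant end of the path at ωB97M-V/def2-TZVP//B3LYP-D3(BJ)/def2-SVP in the gas phase. Going from electronic energy to free energy (harmonic, 1 atm) at B3LYP-D3(BJ)/def2-SVP in the gas phase moves the barrier, counted from the minimum at the reactant end of the path, by 0.0 kcal/mol, which counts as about the same. A change of standard state yields a barrier of 21.9 kcal/mol in free energy (harmonic, 1 M) above the minimum at the reactant end of the path at ωB97M-V/def2-TZVP//B3LYP-D3(BJ)/def2-SVP in the gas phase. The treatment of low modes then yields a barrier of 21.0 kcal/mol in free energy (low modes after Grimme, 1 atm) above the minimum at the reactant end of the path at ωB97M-V/def2-TZVP//B3LYP-D3(BJ)/def2-SVP in the gas phase. With the standard state changed once more, the value is a barrier of 21.0 kcal/mol in free energy (low modes after Grimme, 1 M) above the minimum at the reactant end of the path at ωB97M-V/def2-TZVP//B3LYP-D3(BJ)/def2-SVP in the gas phase.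

The structures can also stay fixed while the method of the single-point energy changes. Keeping the structures of the saddle point and of the minima on both sides as B3LYP-D3(BJ)/def2-SVP gave them, the barrier in electronic energy above the minimum at the reactant end of the path in the gas phase is 21.5 kcal/mol at B3LYP-D3(BJ)/def2-SVP, 23.4 kcal/mol at B3LYP/6-31G(d), 16.0 kcal/mol at B3LYP-D3(BJ)/def2-TZVP, 27.8 kcal/mol at M06-2X/6-31G(d) and 21.9 kcal/mol at ωB97M-V/def2-TZVP. Three shifts can be stated against the level of the geometries. In the first comparison, set against B3LYP-D3(BJ)/def2-SVP, B3LYP/6-31G(d)//B3LYP-D3(BJ)/def2-SVP raises the barrier, counted from the minimum at the reactant end of the path, by 1.9 kcal/mol, both in electronic energy in the gas phase. In the second, set against B3LYP-D3(BJ)/def2-SVP, B3LYP-D3(BJ)/def2-TZVP//B3LYP-D3(BJ)/def2-SVP lowers the barrier, counted from the minimum at the reactant end of the path, by 5.5 kcal/mol, both in electronic energy in the gas phase. In the third, set against B3LYP-D3(BJ)/def2-SVP, M06-2X/6-31G(d)//B3LYP-D3(BJ)/def2-SVP raises the barrier, counted from the minimum at the reactant end of the path, by 6.3 kcal/mol, both in electronic energy in the gas phase.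

The question left is where the step leads. The step has a reaction energy of -2.2 kcal/mol in electronic energy between the minima at the two ends of the path at ωB97M-V/def2-TZVP//B3LYP-D3(BJ)/def2-SVP in the gas phase. The same path carries a reaction energy of 7.2 kcal/mol in electronic energy between the minima at the two ends of the path at B3LYP-D3(BJ)/def2-SVP in the gas phase. The blind forecast of -21.0 kcal/mol for the reaction energy in electronic energy between the minima at the two ends of the path at ωB97M-V/def2-TZVP//B3LYP-D3(BJ)/def2-SVP in the gas phase lies 18.8 kcal/mol under the calculated value.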